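The drawing `CC(=O)c1ccc([C:5](=[O:1])[N:9](C)[SiH3:3])cc1>>CC(=O)c1ccc(/[C:5]([O:1][SiH3:3])=[N:9]\C)cc1` places a silyl group and a methyl group on the nitrogen N9, which stands next to the carbonyl carbon C5. The step drawn here, read from left to right, is a 1,3-shift of a silyl group from nitrogen to oxygen. The reactant `CC(=O)c1ccc([C:5](=[O:1])[N:9](C)[SiH3:3])cc1` is a tertiary amide: C5 carries the doubly bound oxygen O1, the nitrogen N9 and one carbon of a benzene ring. N9 carries C5, the methyl group and the silicon atom Si3, and Si3 bears three hydrogens beside N9. O1 is bound to C5 alone. The atoms Si3, N9, C5 and O1 form a chain of four atoms, with silicon at one end and oxygen at the other. The benzene ring has six carbons and carries the amide carbon C5 at one position and an acetyl group at the position opposite. This acetyl group holds a second carbonyl, whose atoms carry no labels and stand unchanged on both sides of the drawing, as do the ring and the methyl group on N9. Between the labelled atoms one bond forms and one breaks: the new bond Si3-O1 forms, and Si3-N9 breaks. In the same step N9-C5 rises to a double bond and C5-O1 drops to a single bond. The product `C/[N:9]=[C:5](/[O:1][SiH3:3])c1ccc(C(C)=O)cc1` is an isomer of the reactant: O1 now bears the silyl group, and N9, doubly bound to C5, bears the methyl group as its one other substituent.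

Electronic energies in the gas phase, barriers from the reactant at its lowest located minimum; both levels on geometries from B3LYP-D3(BJ)/def2-SVP. This step's barrier reads 12.0 kcal/mol at B3LYP-D3(BJ)/def2-SVP and 11.5 kcal/mol at B3LYP-D3(BJ)/def2-TZVP, a move by -0.5 kcal/mol. For that change the class's median is -0.5 kcal/mol over 77 steps computed alike; eight of ten lie between -0.9 kcal/mol and -0.1 kcal/mol; this step lies inside that span. Add the class's median to a barrier at B3LYP-D3(BJ)/def2-SVP: in eight of ten or more of these steps the sum lay within 0.4 kcal/mol of the barrier at B3LYP-D3(BJ)/def2-TZVP; on a next step of the class allow for as much. For this step too the sum came within the allowance: 11.5 kcal/mol, 0.0 kcal/mol from its barrier at B3LYP-D3(BJ)/def2-TZVP.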